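The forecaster saw the drawn structures, the bonds that change, the level, the medium and the question, and it saw no number from the calculation. What it had on the page was this reaction: `C[Si](C)(C)O[C:1]1=[C:6](C)[CH2:10][CH:3]=[CH:8][CH2:4]1>>C[Si](C)(C)O[c:1]1[c:6](C)[cH:10][cH:3][cH:8][cH:4]1.[H][H]`. As drawn, from left to right, this step is a loss of dihydrogen from a cyclohexa-1,4-diene to an arene.

Reading the drawing comes first. The reactant is a six-membered carbon ring. The trimethylsilyloxy group stands on C1 and the methyl group on C6. C1-C6 and C3-C8 are drawn as double bonds. C4 and C10 sit across the ring from each other, with H4 on C4 and H10 on C10. H4-C4 and C10-H10 break, and H4-H10 forms.

The forecaster pictured H10 and H4 moving toward each other as the ring became an arene in one motion. It reasoned that the gain of an arene would pull the step forward, but that breaking two carbon-hydrogen bonds for one new bond would set the barrier. It thought the two substituents would lower the barrier slightly as weak donors. The forecaster pictured a synchronous saddle point, with both carbon-hydrogen bonds stretched alike and the distance between the two hydrogens still longer than in free dihydrogen. It concluded that the old bonds would be partly broken and the new one partly formed, so the transition state should lie central between reactant and products.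

Now to the calculation. Unless something else is named, an energy here is an electronic energy at ωB97M-V/def2-TZVP on geometries from B3LYP-D3(BJ)/def2-SVP in the gas phase, and a barrier is counted from the reactant at its lowest located minimum. The climb to the saddle point is what a chemist asks about straight away. Keeping the structures of the saddle point and of the minima on both sides as B3LYP-D3(BJ)/def2-SVP gave them, the barrier in electronic energy above the reactant at its lowest located minimum in the gas phase is 47.5 kcal/mol at B3LYP-D3(BJ)/def2-SVP, 52.2 kcal/mol at B3LYP/6-31G(d), 51.7 kcal/mol at M06-2X/6-311+G(d,p), 47.4 kcal/mol at PBE0-D3(BJ)/def2-TZVP and 51.1 kcal/mol at ωB97M-V/def2-TZVP. The blind forecast of 43.0 kcal/mol for the barrier in electronic energy above the reactant at its lowest located minimum at ωB97M-V/def2-TZVP//B3LYP-D3(BJ)/def2-SVP in the gas phase was 8.1 kcal/mol too low. For the overall change there is a reaction energy in electronic energy between the separate, relaxed molecules of the two sides at ωB97M-V/def2-TZVP//B3LYP-D3(BJ)/def2-SVP in the gas phase that comes to 2.0 kcal/mol. The surroundings get one check: going from the gas phase to the SMD (solvation model based on density) continuum model of acetonitrile at B3LYP-D3(BJ)/def2-SVP, in electronic energy, moves the barrier, counted from the reactant at its lowest located minimum, by 0.1 kcal/mol, which counts as about the same.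

Next comes the saddle point itself, which has a single imaginary frequency of 1494i cm-1. The path has a single stage. Of the stretching of the three forming and breaking bonds in the imaginary mode, H4-H10 makes up 49%.

Take the carbon-hydrogen bonds: the calculation has an H4-C4 distance of 1.11 Å at the reactant end of the path and a C10-H10 distance of 1.11 Å. The optimised saddle structure has an H4-C4 distance of 1.50 Å at the transition state and a C10-H10 distance of 1.50 Å. The forecast of 1.47 Å for C10-H10 was 0.03 Å too short, which counts as a hit. The new bond shows an H4-H10 distance of 1.04 Å. The forecast of 1.04 Å for H4-H10 was exactly right, which counts as a hit. The dihydrogen that leaves has an H4-H10 distance of 0.76 Å at the product end of the path.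

How far has each bond come? Bond orders are Wiberg bond orders in the IAO basis and charges are IAO charges, at B3LYP-D3(BJ)/def2-SVP. The three reacting bonds give H4-H10 with a bond order of 0.42 at the transition state, H4-C4 with a bond order of 0.47 and C10-H10 with a bond order of 0.47. The ring bonds at C4 show C4-C1 with a bond order of 1.15 and C4-C8 with a bond order of 1.19. Those at C10 show C6-C10 with a bond order of 1.17 and C10-C3 with a bond order of 1.19. The two bonds drawn double show C1-C6 with a bond order of 1.59 and C3-C8 with a bond order of 1.70.

The two hydrogens can be followed by their charges. H4 carries 0.14 e on H4 at the reactant end of the path and 0.03 e on H4 at the transition state. H10 carries 0.13 e on H10 at the reactant end of the path and 0.03 e on H10 at the transition state.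

Progress along each bond is the last thing to read. H4-H10 has made 42% of its change in bond order, and H4-C4 has made 50% of its change in bond order. C10-H10 has made 50% of its change in bond order, and C10-H10 and H4-C4 are about equally far along at the transition state. Along the path C10-H10 and H4-C4 change together. The three forming and breaking bonds have made 47% of their change in bond order on average at the transition state, with a synchronicity of 0.94 at the transition state. On where the saddle point lies: the blind forecast that the transition state would be central holds: the transition state is central.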